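The bonds that have to be made and broken are read off the labelled reaction `O[C:2](O)=[O:5].[H]/N=[CH:1]\[NH2:7]>>O[CH:2](O)[OH:5].N=[C:1]=[NH:7]`. What changes in this step is this: a carbon-hydrogen bond forms, a hydrogen-oxygen bond forms, a carbon-hydrogen bond breaks, a hydrogen-nitrogen bond breaks, a carbon-nitrogen single bond becomes a double bond and a carbon-oxygen double bond becomes a single bond; the class of this step holds steps that start from two molecules, taken from a public data set and computed anew, that share one pattern of such changes with it. In the steps of one class the same bonds change and the same ones share an atom; the members have at most 9 non-hydrogen atoms. One molecule is carbonic acid, whose central carbon C2 bears two hydroxyl groups and is doubly bonded to O5. The other is formamidine, in which C1 carries the hydrogen H1, an imine nitrogen that has its own hydrogen, and the amino nitrogen N7, which bears two hydrogens, H7 among them. C1-H1 breaks and C2-H1 forms, which carries H1 from C1 to C2. N7-H7 breaks and O5-H7 forms, which carries H7 from N7 to O5. C2-O5 drops to a single bond and N7-C1 rises to a double bond. At the saddle point the reacting atoms form a ring of six atoms, running through C1, H1, C2, O5, H7 and N7. The products are methanetriol, in which C2 now bears the former H1 and three hydroxyl groups, and carbodiimide, in which C1 now bears the two nitrogens, each by a double bond, and N7 bears one hydrogen. Counted from the separated molecules: electronic energies, gas phase, geometries from B3LYP-D3(BJ)/def2-SVP throughout. From B3LYP/def2-SVP to B3LYP-D3(BJ)/def2-SVP this step's barrier goes from 60.9 kcal/mol to 57.4 kcal/mol: by -3.5 kcal/mol. The 47 steps of its class computed alike show -4.5 kcal/mol in the median for that change, eight of ten between -6.1 kcal/mol and -3.6 kcal/mol: this step lies over the upper end of that span. For a next step computed alike expect the barrier at B3LYP-D3(BJ)/def2-SVP within 1.6 kcal/mol of its barrier at B3LYP/def2-SVP plus the class's median: it held in eight of ten or more of these steps. Left as it stands, this step's 60.9 kcal/mol at B3LYP/def2-SVP lies 3.5 kcal/mol from its barrier at B3LYP-D3(BJ)/def2-SVP; with the median added the sum reads 56.4 kcal/mol and misses by 1.0 kcal/mol: within the allowance; the allowance is the greater distance from the median to an end of the span, so a step past the end nearer the median may still lie within it. This step belongs to the 47 steps counted.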